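The forecaster reasoned that the five-membered ring of `C=C1OCC(=O)N1C` would come apart in a single motion. It pictured one fragment leaving as `CN=C=O` and the other closing to the three-membered ring of `C=C1CO1`. The bonds involved can be read off the labelled structures `C=[C:3]1O[CH2:5][C:8](=O)[N:2]1C>>C=[C:3]1O[CH2:5]1.C[N:2]=[C:8]=O`. In the reactant, N2 is bonded to both C3 and C8, C8 is bonded to C5, and C5 is joined to C3 only by the ring oxygen. In the products, C5-C8 breaks and N2-C3 breaks, while the new bond C5-C3 closes the small ring that holds the ring oxygen. The four reacting atoms C3, C5, C8 and N2 make up a ring of four atoms at the transition state.

The forecaster thought that the product side would lie above the reactant in energy. It reasoned that the cost of building the small ring with its exocyclic double bond would not be repaid by the gain from the cumulene fragment. The transition state should therefore look like the products, with the two breaking bonds stretched and the new bond developed. For N2-C3 the forecaster argued that the lone pair on nitrogen would assist the cleavage by turning toward the carbonyl carbon, and that the exocyclic methylene group on C3 could carry whatever character develops there. For C5-C8 the forecaster reasoned that the carbonyl group would ease the cleavage by taking on cumulene character. Both breaking bonds were expected to be stretched to about the same length, with C5-C8 guessed the longer of the two. The forecaster judged that the barrier should be raised by two demands made in one motion, since a small ring would be built while a carbon-carbon bond is given up.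

The geometry of the saddle point comes next. The calculation gives lengths of 1.76 Å for C5-C3 and 1.86 Å for C5-C8 and 2.29 Å for N2-C3 at the transition state. Within the four-membered arrangement, C5-C3 at the transition state, 1.76 Å, is shorter than C5-C8, 1.86 Å. How much bonding remains at these distances is a question for the bond orders, and here bond orders are Wiberg bond orders in the IAO basis and charges are IAO charges, at B3LYP-D3(BJ)/def2-SVP on the data set's geometries. The calculation finds N2-C3 with a bond order of 0.17 at the transition state, next to C5-C8 with a bond order of 0.46 and C5-C3 with a bond order of 0.45. The bond that stays inside the departing fragment appears as N2-C8 with a bond order of 1.53. On how far each has come: N2-C3 stands at 85% of its change in bond order, whereas C5-C8 stands at 52% of its change in bond order and C5-C3 stands at 45% of its change in bond order. On the two breaking bonds: at the transition state, N2-C3 is further along than C5-C8. Over the whole set, the three forming and breaking bonds have made 60% of their change in bond order on average at the transition state, and the calculation assigns a synchronicity of 0.80 at the transition state. The charges at the two ends of the N2-C3 bond are given as N2 with a charge of -0.41 e at the transition state and C3 with a charge of 0.37 e.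

With the geometry in hand, the question of height can be asked. For the energies, barriers are counted from the reactant as the data set optimised it on its own; unless something else is named they are given in electronic energy, in the gas phase, at B3LYP-D3/TZVP. The RGD1 data set reports no path followed from this saddle point at a DFT level; it assigned the saddle point to this reaction with a trained classifier; the energies, at B3LYP-D3/TZVP, are the set's own, and the bond orders and charges are ours, at B3LYP-D3(BJ)/def2-SVP on the set's geometries. The calculation gives a barrier of 117.2 kcal/mol in electronic energy at B3LYP-D3/TZVP in the gas phase (above the reactant as the data set optimised it on its own). For the balance between the two sides it gives a reaction energy in electronic energy at B3LYP-D3/TZVP in the gas phase (between the molecules of the two sides, each as the data set optimised it on its own) that comes to 49.2 kcal/mol. The way back from the two fragments meets a 68.0 kcal/mol reverse barrier in electronic energy at B3LYP-D3/TZVP in the gas phase (above the separate products, each as the data set optimised it on its own).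

The verdicts can now be taken item by item. On the position of the saddle point: the blind forecast that the transition state would be late holds: the transition state is late. On the carbon-carbon bond that breaks: the blind forecast of 2.15 Å for C5-C8 at the transition state was 0.29 Å too long. On the carbon-nitrogen bond that breaks: the forecast of 2.05 Å for N2-C3 was 0.24 Å too short. On the height of the barrier: the blind forecast of 57.0 kcal/mol for the barrier in electronic energy at B3LYP-D3/TZVP in the gas phase (above the reactant as the data set optimised it on its own) was 60.2 kcal/mol too low.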